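The step is `N=[C:3]=[CH:5][N:9]=[C:6](N)N>>[H]/N=[C:3]1/[CH:5]=[N:9][C:6]1(N)N`. In the open chain `N=[C:3]=[CH:5][N:9]=[C:6](N)N`, C3 carries a terminal imino nitrogen and is doubly bonded to C5, a carbon with one hydrogen. C5 is singly bonded to N9, and N9 is doubly bonded to C6, which bears two amino groups. C3 and C6 are the two ends of this chain of four atoms and share no bond in the reactant. In the product `[H]/N=[C:3]1/[CH:5]=[N:9][C:6]1(N)N` they are joined. C6-C3 forms. C5-C3 drops to a single bond. C5-N9 rises to a double bond. C6-N9 drops to a single bond. The imino group stays on C3 and both amino groups stay on C6, which now has four single bonds. At the saddle point the reacting atoms form a ring of four atoms. The saddle point and the minima on both sides of it were optimised at B3LYP-D3(BJ)/def2-SVP; each further level is a single point on those geometries.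

How high is the barrier of this closure, and how does the number move when the level changes? One convention comes before any energy: what follows is electronic energy at B3LYP-D3(BJ)/def2-SVP in the gas phase wherever nothing else is named, with each barrier counted from the minimum at the reactant end of the path. For the closure the calculation gives a 42.0 kcal/mol barrier in electronic energy above the minimum at the reactant end of the path at B3LYP-D3(BJ)/def2-SVP in the gas phase. With the dispersion term left out it gives a 42.4 kcal/mol barrier in electronic energy above the minimum at the reactant end of the path at B3LYP/def2-SVP//B3LYP-D3(BJ)/def2-SVP in the gas phase. The next functional gives a 46.5 kcal/mol barrier in electronic energy above the minimum at the reactant end of the path at M06-2X/def2-TZVP//B3LYP-D3(BJ)/def2-SVP in the gas phase. The third functional gives a 43.0 kcal/mol barrier in electronic energy above the minimum at the reactant end of the path at ωB97M-V/def2-TZVP//B3LYP-D3(BJ)/def2-SVP in the gas phase.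

What does the product cost against the open chain? The calculation gives a reaction energy of 15.4 kcal/mol in electronic energy between the minima at the two ends of the path at B3LYP-D3(BJ)/def2-SVP in the gas phase. Next comes a reaction energy of 16.0 kcal/mol in electronic energy between the minima at the two ends of the path at B3LYP/def2-SVP//B3LYP-D3(BJ)/def2-SVP in the gas phase. Then comes a reaction energy of 13.8 kcal/mol in electronic energy between the minima at the two ends of the path at M06-2X/def2-TZVP//B3LYP-D3(BJ)/def2-SVP in the gas phase. The remaining value is a reaction energy of 9.8 kcal/mol in electronic energy between the minima at the two ends of the path at ωB97M-V/def2-TZVP//B3LYP-D3(BJ)/def2-SVP in the gas phase.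

The shifts of the barrier against the level of the geometry come in the same order. According to the calculation, at B3LYP-D3(BJ)/def2-SVP, in electronic energy, the D3(BJ) dispersion term moves the barrier, counted from the minimum at the reactant end of the path, by 0.4 kcal/mol, which counts as about the same. For the next functional, going from B3LYP-D3(BJ)/def2-SVP to M06-2X/def2-TZVP//B3LYP-D3(BJ)/def2-SVP, in electronic energy in the gas phase, raises the barrier, counted from the minimum at the reactant end of the path, by 4.4 kcal/mol. For the third functional, going from B3LYP-D3(BJ)/def2-SVP to ωB97M-V/def2-TZVP//B3LYP-D3(BJ)/def2-SVP, in electronic energy in the gas phase, moves the barrier, counted from the minimum at the reactant end of the path, by 1.0 kcal/mol, which counts as about the same.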